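The forecaster thought straight away of the ring that the bicycle on the left could become. The step as drawn: `FC(F)(F)[C:3]1=[C:9](C(F)(F)F)[C@@:7]2(c3ccoc3)O[C@@H:4]1[CH:6]=[CH:1]2>>FC(F)(F)[C:3]#[C:9]C(F)(F)F.c1cc(-[c:7]2o[cH:4][cH:6][cH:1]2)co1`. The step drawn here, read from left to right, is a retro-Diels-Alder loss of an alkyne from a 7-oxanorbornadiene to a furan.

Reading the left side atom by atom helps. C3 and C9 are the two doubly bonded carbons, and each has a trifluoromethyl group. C3 is tied to the bridgehead C4, which carries a hydrogen. C9 is tied to the bridgehead C7, which carries a furan ring. The oxygen bridges C4 and C7. C1 and C6 form the other double bond of the bicycle, with C1 on C7 and C6 on C4. To reach the right side, C7-C9 and C4-C3 break. C3-C9 ends as the triple bond of the alkyne. C7-C1 and C6-C4 gain double-bond character, and C1-C6 drops to a single bond. C4, C6, C1 and C7 stay on the oxygen and make up the new furan, with the old furan ring on C7.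

From these structures the forecaster reasoned that the two trifluoromethyl groups would make the alkyne a willing leaving fragment. It argued that the oxygen bridge and the bicyclic skeleton would raise the starting material. The forecaster judged a compound of this kind to be fragile but isolable, and it expected a barrier to match. It pictured the furan ring on C7 conjugating with the growing ring as C7 would rehybridize. That conjugation should stretch C7-C9 beyond C4-C3 at the transition state. The forecaster reasoned that the new aromatic ring and the stable alkyne would make the step strongly exergonic, and it concluded that the transition state should be early.

Now the calculation. Unless something else is named, an energy here is a free energy (harmonic, 1 M) at ωB97M-V/def2-TZVP on geometries from B3LYP-D3(BJ)/def2-SVP in the gas phase, and a barrier is counted from the minimum at the reactant end of the path. The path runs in one stage. Its saddle point carries a single imaginary frequency of 393i cm-1. Of the stretching of the two breaking bonds in the imaginary mode, C7-C9 makes up 25%.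

How high is the climb? On the geometries optimised at B3LYP-D3(BJ)/def2-SVP, the saddle point's and those of the minima on both sides, the barrier in free energy (harmonic, 1 M) above the minimum at the reactant end of the path in the gas phase comes to 25.4 kcal/mol at B3LYP-D3(BJ)/def2-SVP, 26.2 kcal/mol at B3LYP/6-31G(d), 28.2 kcal/mol at M06-2X/def2-TZVP, 31.2 kcal/mol at ωB97X-D/def2-TZVP and 32.5 kcal/mol at ωB97M-V/def2-TZVP. The blind forecast of 30.0 kcal/mol for the barrier in free energy (harmonic, 1 M) above the minimum at the reactant end of the path at ωB97M-V/def2-TZVP//B3LYP-D3(BJ)/def2-SVP in the gas phase lies 2.5 kcal/mol under the calculated value. A check on the medium: going from the gas phase to the SMD (solvation model based on density) continuum model of acetonitrile at B3LYP-D3(BJ)/def2-SVP, in electronic energy, moves the barrier, counted from the reactant at its lowest located minimum, by 0.1 kcal/mol, which counts as about the same.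

Next, the geometry of the two breaking bonds, one at a time. For C7-C9 the calculation has a C7-C9 distance of 1.58 Å at the reactant end of the path and a C7-C9 distance of 2.36 Å at the transition state. The forecast of 2.24 Å for C7-C9 is 0.12 Å shorter than the calculated value and counts as a hit. The other bond comes with a C4-C3 distance of 1.55 Å at the reactant end of the path and a C4-C3 distance of 2.01 Å at the transition state. The forecast of 2.12 Å for C4-C3 is 0.11 Å longer than the calculated value and counts as a hit.

On to the electrons. Charges are IAO charges and bond orders are Wiberg bond orders in the IAO basis, at B3LYP-D3(BJ)/def2-SVP. The alkyne carbons are worth a look, and the calculation assigns a charge of -0.04 e on C9 at the reactant end of the path and a charge of -0.13 e on C9 at the transition state. Its partner has a charge of -0.04 e on C3 at the reactant end of the path and a charge of -0.08 e on C3 at the transition state.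

Then the bond orders, starting with the ring carbons, where the calculation shows a C7-C1 bond order of 1.28, a C6-C4 bond order of 1.27 and a C1-C6 bond order of 1.56. Between the alkyne carbons stands a C3-C9 bond order of 2.32. The two breaking bonds come in at a C7-C9 bond order of 0.26 and a C4-C3 bond order of 0.44.

How far along is the transition state as a whole? C7-C9 has covered 72% of the way to its product bond order, and C4-C3 has covered 54% of the way to its product bond order. The two breaking bonds have made 63% of their change in bond order on average, and the calculation adds a synchronicity of 0.86 at the transition state. The blind forecast that the transition state would be early does not hold: the transition state is late.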